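What does moving the methoxy group around the aryl ring, from the 2-methoxyphenyl member `COc1ccccc1[C:7]1=[CH:4][CH2:8][S:5](=O)(=O)[C@@H:9]1C` to the 3-methoxyphenyl member `COc1cccc(C2=CCS(=O)(=O)[C@@H]2C)c1`, do to the barrier for loss of sulfur dioxide?

Each reactant is a five-membered cyclic sulfone. S5 carries two oxygens and is bound to C8 and C9. C8 is a methylene, C9 carries a methyl group, C4 carries one hydrogen, and C7 carries the aryl ring. The C8-S5 and C9-S5 bonds break, C8-C4 and C7-C9 rise to double bonds, and C4-C7 drops to a single bond. The aryl ring thus stands on a reacting atom, while the methoxy group touches none: it sits on the aryl ring, ortho to the bond to C7 in the 2-methoxyphenyl member and meta to it in the 3-methoxyphenyl member.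

The forecaster reasoned that the extrusion would be one concerted pericyclic event whose barrier should depend on the stretching of the two carbon-sulfur bonds and only weakly on remote groups. The forecaster assumed that the transition state would have little charge separation. The forecaster thought that an ortho methoxy group would donate slightly toward the ring carbon bound to C7, and that a meta methoxy group would act mostly as a weak inductive acceptor. The forecaster judged that any effect of the ortho group's nearness to the ring would largely cancel between reactant and transition state. The forecaster concluded that the 2-methoxyphenyl member should have very slightly the lower barrier, by so little that the two barriers would be effectively the same.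

Unless something else is named, an energy here is an electronic energy at ωB97M-V/def2-TZVP on geometries from B3LYP-D3(BJ)/def2-SVP in the gas phase, and a barrier is counted from the minimum at the reactant end of the path. The blind forecast that the two barriers would come out about the same does not hold: the barrier in electronic energy above the minimum at the reactant end of the path at ωB97M-V/def2-TZVP//B3LYP-D3(BJ)/def2-SVP in the gas phase for the 3-methoxyphenyl member, 37.9 kcal/mol, is lower than that for the 2-methoxyphenyl member, 39.6 kcal/mol. As for the size of the gap, the blind forecast of 0.6 kcal/mol for the gap between the two barriers in electronic energy above the minimum at the reactant end of the path at ωB97M-V/def2-TZVP//B3LYP-D3(BJ)/def2-SVP in the gas phase came out 1.1 kcal/mol too small. From one member to the other, the barrier in electronic energy above the minimum at the reactant end of the path at ωB97M-V/def2-TZVP//B3LYP-D3(BJ)/def2-SVP in the gas phase of the 3-methoxyphenyl member lies 1.7 kcal/mol below that of the 2-methoxyphenyl member.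

Now the transition states. Charges are IAO charges and bond orders are Wiberg bond orders in the IAO basis, at B3LYP-D3(BJ)/def2-SVP. The aryl ring stands on C7, and C7 is bound to C9. The bond to ask about next is C9-S5, with C8-S5 beside it. C9-S5 at the transition state of the 2-methoxyphenyl member, 2.24 Å, is shorter than C8-S5, 2.47 Å. C9-S5 at the transition state of the 3-methoxyphenyl member, 2.21 Å, is shorter than C8-S5, 2.46 Å. How far each bond has come is a separate question: at the transition state of the 2-methoxyphenyl member, C8-S5 is further along than C9-S5, and at the transition state of the 3-methoxyphenyl member, C8-S5 is further along than C9-S5. Across the reacting atoms, the two members are about the same in the C8-S5 distance, the C9-S5 distance, the charge on C8, the charge on C9 and the charge on S5, all at the transition state. Along the path, the transition state is central in both members.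

The step ends at the diene and sulfur dioxide, and the reaction energy in electronic energy between the minima at the two ends of the path at ωB97M-V/def2-TZVP//B3LYP-D3(BJ)/def2-SVP in the gas phase for the 2-methoxyphenyl member, 15.8 kcal/mol, and that for the 3-methoxyphenyl member, 16.0 kcal/mol, are about the same.

Last comes the geometries' own method, with a 23.7 kcal/mol barrier in electronic energy above the minimum at the reactant end of the path at B3LYP-D3(BJ)/def2-SVP in the gas phase for the 2-methoxyphenyl member. Beside it stands a 23.7 kcal/mol barrier in electronic energy above the minimum at the reactant end of the path at B3LYP-D3(BJ)/def2-SVP in the gas phase for the 3-methoxyphenyl member.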